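`CC(C)/[N:9]=[CH:4]/[O:7][C:2](C)=O>>CC(C)[N:9]([C:2](C)=O)[CH:4]=[O:7]`

`C[C:2](=O)[O:7]/[CH:4]=[N:9]/C(F)F>>C[C:2](=O)[N:9](C(F)F)[CH:4]=[O:7]`

One class holds both reactions shown: taken from left to right as drawn, either one is a Mumm rearrangement.

The one change between the two structures lies on N9: the isopropyl member has an isopropyl group there, the difluoromethyl member a difluoromethyl group. On the left-hand side of each reaction stands an open chain: N9 is double-bonded to C4, C4 carries a hydrogen and O7, and O7 carries the acetyl group through its carbonyl carbon C2. On the right-hand side N9 bears three groups: the changed group, the acetyl group at C2, and the formyl group made up of C4 and O7. The same bonds change in both members. N9-C2 forms and O7-C2 breaks; C4-O7 rises to a double bond and C4-N9 drops to a single bond. On both sides the changed group stands on N9, itself one of the atoms whose bonds change.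

Structures are not part of the comparison: reactants and products are the gas-phase ones in both media; the level B3LYP-D3(BJ)/def2-SVP and electronic energy are common to the four reaction energies; which member has the lower, that is the more negative, reaction energy is said only for differences above 1.0 kcal/mol; one definition serves both members: right-hand side less left-hand side, taken between the reactant and the product, each at its lowest located minimum.

In the gas phase, -16.6 kcal/mol is computed as the reaction energy of the isopropyl member, -13.8 kcal/mol as that of the difluoromethyl member: a difference of 2.8 kcal/mol, and the isopropyl member lies lower.

Taken in a conductor-like polarizable continuum model of toluene, the reaction energy is -17.0 kcal/mol in the isopropyl member's case and -13.1 kcal/mol in the difluoromethyl member's; the two differ by 3.9 kcal/mol, with the isopropyl member the lower.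

The difference, the difluoromethyl member's reaction energy less the isopropyl member's, is what a formal exchange would cost or give: the difluoromethyl member's reaction forwards together with the isopropyl member's backwards.

The isopropyl member's reaction energy shifts by -0.4 kcal/mol between the gas phase and the conductor-like model of toluene; the difluoromethyl member's shifts by +0.7 kcal/mol: the difference goes from +2.8 kcal/mol to +3.9 kcal/mol, a change of 1.1 kcal/mol.

From 117 reactions of this class 141 pairs were formed and counted: a pair's difference changes by a median of 0.3 kcal/mol, against 0.5 kcal/mol for a reaction energy alone, both as sizes; in eight pairs out of ten the change is 0.6 kcal/mol or less; a lower member can be named in the gas phase in 100 pairs: in the conductor-like model of toluene the same member is lower in 97, the other in none, and the call is too close in 3; this pair is one of the pairs counted for the class.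

If a further pair from the class is to be judged, estimate the difference in the conductor-like model of toluene by the one in the gas phase; eight times out of ten the two lie within 0.6 kcal/mol; the lower member stays the lower in 97 of 100 pairs that can be ranked; single reaction energies are shifted more, but less than twice as much: 0.5 kcal/mol against 0.3 kcal/mol in the median; whether the continuum model is right in itself, these counts do not say.

This pair: a change of 1.1 kcal/mol in the difference, outside the 0.6 kcal/mol that covers eight pairs in ten; and the isopropyl member keeps the lower reaction energy from the gas phase to the conductor-like model of toluene.

How often such an estimate holds was counted on some computed cases of the class; for further cases it may hold less often.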